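What has to be known before anything can be said about this step? The forecaster had the structures, the bonds that change, the level and the medium in view. It had no energy, no length and no bond order from the calculation. The reaction as drawn is `COC(=O)[C@@H]1C[C@@H:6]2[CH:3]=[CH:5][C@@:9]1(C(=O)OC)[C:4](=O)[O:8]2>>COC(=O)[C@@H]1C[CH:6]=[CH:3][CH:5]=[C:9]1C(=O)OC.O=[C:4]=[O:8]`. As drawn, from left to right, this step is a retro-Diels-Alder loss of carbon dioxide from the bicyclic adduct of a 2-pyrone and an alkene.

What can the drawing settle on its own? In the reactant, C6 carries O8, O8 is bonded to C4, and C4 is bonded to the quaternary carbon C9, which also bears an ester group. C3 and C5 form the double bond between C6 and C9. C9-C4 and C6-O8 break, so C4 and O8 leave the ring as carbon dioxide. C5-C3 drops to a single bond, while C9-C5, C3-C6 and O8-C4 each rise to a double bond.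

What could be inferred from that much? The forecaster reasoned that both bonds would break together and that the ring would relax into a conjugated diene. It argued that the ester on C9 would stabilise carbanion-like character at that carbon and let C9-C4 extend well. C6-O8 was thought to be weaker and polar, and it should stretch somewhat less. The forecaster reasoned that the s-cis arrangement would add a little to the barrier and fixed on a single figure for it. The forecaster concluded that stretched but uncleaved bonds and an exothermic descent would make the transition state central.

How far does the carbon-carbon bond have to stretch? The optimised path runs from C9-C4 at 1.55 Å at the reactant end of the path to C9-C4 at 1.86 Å at the transition state. The forecast of 2.30 Å for C9-C4 was 0.44 Å too long.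

And the carbon-oxygen bond? The calculation takes it from C6-O8 at 1.46 Å at the reactant end of the path to C6-O8 at 2.12 Å at the transition state. The forecast of 2.10 Å for C6-O8 was 0.02 Å too short, which counts as a hit.

A length alone leaves the bonding open. By bond order is meant the Wiberg bond order in the IAO basis, by charge the IAO charge, at B3LYP-D3(BJ)/def2-SVP. The saddle point has C9-C4 with a bond order of 0.53 at the transition state and C6-O8 with a bond order of 0.29. C9-C4 has covered 41% of the way to its product bond order, and C6-O8 has covered 68% of the way to its product bond order. On average the two breaking bonds stand at 55% of their change in bond order. The blind forecast that the transition state would be central holds: this is a central transition state.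

What of the remaining bonds in the same step? The ring at the saddle point has C9-C5 with a bond order of 1.23 at the transition state, C3-C6 with a bond order of 1.38 and C5-C3 with a bond order of 1.49. The departing bridge has O8-C4 with a bond order of 1.52. Is there any pause on the way? The path has a single stage.

That leaves the energy, which no drawing can supply. Barriers are counted from the reactant at its lowest located minimum; unless something else is named they are given in electronic energy, in the gas phase, at ωB97M-V/def2-TZVP//B3LYP-D3(BJ)/def2-SVP. Between the two ends of the step lies a -6.1 kcal/mol reaction energy in electronic energy between the separate, relaxed molecules of the two sides at ωB97M-V/def2-TZVP//B3LYP-D3(BJ)/def2-SVP in the gas phase. How high is the climb to the transition state? The calculation gives a barrier of 35.6 kcal/mol in electronic energy above the reactant at its lowest located minimum at ωB97M-V/def2-TZVP//B3LYP-D3(BJ)/def2-SVP in the gas phase. The blind forecast of 30.0 kcal/mol for the barrier in electronic energy above the reactant at its lowest located minimum at ωB97M-V/def2-TZVP//B3LYP-D3(BJ)/def2-SVP in the gas phase was 5.6 kcal/mol too low.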